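Let me start with what the forecaster could see, and what it could not. You are in its seat now: it had the structures in front of it, the bonds that change, the level and the medium, and it had no number from the calculation, neither an energy nor a length nor a charge. Take the drawing as it came: `[O-][N+:9]([O-])=[CH:7]c1ccccn1.[CH2:8]=[O:4]>>O=[N+:9]([O-])[C@H:7](c1ccccn1)[CH2:8][O-:4]`. As drawn, from left to right, this step is an addition of a nitronate to an aldehyde, the carbon-carbon step of the Henry reaction. Partner A is `[O-][N+:9]([O-])=[CH:7]c1ccccn1`, which bears C7 and N9, and partner B is `[CH2:8]=[O:4]`, which bears O4 and C8.

What can you read off? In partner A, C7 carries a pyridine ring and one hydrogen, and it is double-bonded to N9, which bears two oxygens. That molecule has one net negative charge. In partner B, C8 carries two hydrogens and is double-bonded to O4. On the right of the arrow, C7-C8 is a new bond, C7-N9 drops to a single bond, the bond from N9 to one of its oxygens rises to a double bond, C8-O4 drops to a single bond, and O4 bears the negative charge. C7 now carries four different groups. It is a stereocentre.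

What would somebody make of that with no computer at hand? The forecaster reasoned that the pyridine ring would spread the negative charge of partner A and leave C7 a tame nucleophile. It thought that pulling charge back onto C7 would carry a price at the transition state. The forecaster judged partner B an unhindered and highly reactive carbonyl electrophile. The forecaster concluded that the well-stabilised nucleophile would keep the barrier from being negligible. The product should lie mildly downhill or near thermoneutral, so the transition state should sit midway along the path. The forecaster judged the transition state central. The forming C7-C8 bond should still be stretched there relative to its final length.

What does the calculation find? The path runs in one stage, with a saddle point that shows a single imaginary frequency of 361i cm-1. How long is the new bond once the path has run its course? The optimised path has C7-C8 at 1.64 Å at the product end of the path. And when the system crosses over? The saddle structure has C7-C8 at 1.93 Å at the transition state. The forecast of 2.05 Å for C7-C8 is 0.12 Å longer than the calculated value and counts as a hit.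

Now to the height of that crossing. Unless something else is named, an energy here is an electronic energy at ωB97M-V/def2-TZVP on geometries from B3LYP-D3(BJ)/ma-def2-SVP (with p functions on hydrogen) in a conductor-like polarizable continuum model of dimethyl sulfoxide, and a barrier is counted from the separated molecules; the geometries were optimised in that medium too. You can count the climb from two starting points. One of them yields a 5.6 kcal/mol barrier in electronic energy above the complex of the two partners at ωB97M-V/def2-TZVP//B3LYP-D3(BJ)/ma-def2-SVP (with p functions on hydrogen) in a conductor-like polarizable continuum model of dimethyl sulfoxide. For the other, on the geometries optimised at B3LYP-D3(BJ)/ma-def2-SVP (with p functions on hydrogen), the saddle point's and those of the minima on both sides, the barrier in electronic energy above the separated molecules in a conductor-like polarizable continuum model of dimethyl sulfoxide comes to 2.0 kcal/mol at B3LYP-D3(BJ)/def2-TZVP, 2.1 kcal/mol at ωB97X-D/def2-TZVP and 1.5 kcal/mol at ωB97M-V/def2-TZVP. The blind forecast of 9.5 kcal/mol for the barrier in electronic energy above the separated molecules at ωB97M-V/def2-TZVP//B3LYP-D3(BJ)/ma-def2-SVP (with p functions on hydrogen) in a conductor-like polarizable continuum model of dimethyl sulfoxide lies 8.0 kcal/mol over the calculated value.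

And how do the two ends of the path compare? Here the calculation yields a -3.2 kcal/mol reaction energy in electronic energy between the separate, relaxed molecules of the two sides at ωB97M-V/def2-TZVP//B3LYP-D3(BJ)/ma-def2-SVP (with p functions on hydrogen) in a conductor-like polarizable continuum model of dimethyl sulfoxide.

What does it cost to bend the partners into the shape they have at the top, and what comes back? The electronic distortion energy of partner A at B3LYP-D3(BJ)/ma-def2-SVP (with p functions on hydrogen) in a conductor-like polarizable continuum model of dimethyl sulfoxide, 8.0 kcal/mol, is smaller than that of partner B, 12.0 kcal/mol. Their contact brings an electronic interaction energy of -19.1 kcal/mol between the two distorted partners at the transition state at B3LYP-D3(BJ)/ma-def2-SVP (with p functions on hydrogen) in a conductor-like polarizable continuum model of dimethyl sulfoxide.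

Which way do the electrons run? The gap from the HOMO of partner A to the LUMO of partner B at B3LYP-D3(BJ)/ma-def2-SVP (with p functions on hydrogen), 3.7 eV, is smaller than the gap from the HOMO of partner B to the LUMO of partner A at B3LYP-D3(BJ)/ma-def2-SVP (with p functions on hydrogen), 6.3 eV. By bond order is meant the Wiberg bond order in the IAO basis, by charge the IAO charge, at B3LYP-D3(BJ)/ma-def2-SVP (with p functions on hydrogen). Partner A has given up 0.46 e of charge at the transition state, and partner B has taken up 0.46 e of charge at the transition state.

Now the bonds themselves. The saddle structure shows a bond order of 0.50 for C7-C8 at the transition state, a bond order of 1.09 for C7-N9 and a bond order of 1.46 for C8-O4. C7-C8 has covered 60% of the way to its product bond order. Where on the path does the saddle point lie, then? The blind forecast that the transition state would be central does not hold: the saddle point is late.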